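The forecaster thought at once of a shift of one carbon over three atoms. In the reactant `C/[N:9]=[C:5](/N)[C@H:4](O)[C:6](=O)O` the carboxyl carbon C6 is bonded to C4, the carbon that bears the hydroxyl group, and C4 is bonded to C5, which holds an amino group and a double bond to N9. In the product `C[N:9]([C:6](=O)O)/[C:5](N)=[CH:4]\O` C6 stands on N9. Between the two pictures C6-N9 forms and C4-C6 breaks, while C4-C5 rises to a double bond and C5-N9 drops to a single bond. The four reacting atoms C4, C5, N9 and C6 make up a ring at the transition state.

The forecaster reasoned that a four-membered cyclic arrangement on a neutral molecule would be costly. It thought that the carbonyl group on the migrating carbon could take up electron density from the breaking bond, and that the hydroxyl and amino groups would push density into the new double bond. Both effects were expected to take something off the cost, and the barrier was still expected to stand well above that of ordinary heterolytic steps. On geometry, the forecaster pictured C6 roughly equidistant from its two partners. It argued that the partners are of like size and that the bond energies traded should be about equal. The forming carbon-nitrogen contact was expected to be somewhat the shorter of the two, since the forecaster held that such a bond is intrinsically shorter than a carbon-carbon bond. With breaking and forming guessed to be about equally advanced, and with a small energy change expected between the two sides, the forecaster concluded that the transition state would be central.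

The geometry comes before the energies. At the saddle point the calculation gives C6-N9 at 1.48 Å and C4-C6 at 2.07 Å at the transition state. For what lies behind these distances, a convention is needed: the bond orders are of Wiberg's kind, in the IAO basis and the charges are IAO charges, at B3LYP-D3(BJ)/def2-SVP on the data set's geometries. The calculation then gives C6-N9 with a bond order of 0.87 at the transition state and C4-C6 with a bond order of 0.40. The other two bonds of the ring appear as C4-C5 with a bond order of 1.16 and C5-N9 with a bond order of 1.33. On how much of its change each bond has made: C6-N9 has made 75% of its change in bond order, and C4-C6 has made 58% of its change in bond order. Set against each other, at the transition state, C6-N9 is further along than C4-C6, and on average the two forming and breaking bonds stand at 67% of their change in bond order at the transition state.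

The energies need their own convention: barriers are counted from the reactant as the data set optimised it on its own; unless something else is named they are given in electronic energy, in the gas phase, at B3LYP-D3/TZVP. The energies are the RGD1 data set's own, at B3LYP-D3/TZVP; the set assigned the saddle point to this reaction with a trained classifier and reports no path followed from it at a DFT level; bond orders and charges are ours, at B3LYP-D3(BJ)/def2-SVP on the data set's geometries. The calculation gives a 49.2 kcal/mol barrier in electronic energy at B3LYP-D3/TZVP in the gas phase (above the reactant as the data set optimised it on its own). For the two sides of the step it gives a reaction energy of 8.9 kcal/mol in electronic energy at B3LYP-D3/TZVP in the gas phase (between the molecules of the two sides, each as the data set optimised it on its own). The way back then shows a 40.4 kcal/mol reverse barrier in electronic energy at B3LYP-D3/TZVP in the gas phase (above the product as the data set optimised it on its own).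

The verdicts can now be taken item by item. On the height of the barrier, the blind forecast of 46.0 kcal/mol for the barrier in electronic energy at B3LYP-D3/TZVP in the gas phase (above the reactant as the data set optimised it on its own) came out 3.2 kcal/mol too low. On the forming bond, the blind forecast of 1.95 Å for C6-N9 at the transition state came out 0.47 Å too long. On the breaking bond, the forecast of 2.15 Å for C4-C6 came out 0.08 Å too long, which counts as a hit. On the position of the saddle point between the two sides, the blind forecast that the transition state would be central does not hold: this is a late transition state.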